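`c1coc([C:8](=[O:5])[SiH3:3])n1>>c1coc([C:8][O:5][SiH3:3])n1`

`N#Cc1ccc([C:8](=[O:5])[SiH3:3])cc1>>N#Cc1ccc([C:8][O:5][SiH3:3])cc1`

One class holds both reactions shown: taken from left to right as drawn, either one is a 1,2-shift of silicon from carbon to oxygen in an acylsilane.

The single change between the oxazol-2-yl member and the 4-cyanophenyl member is the group on C8. In the oxazol-2-yl member that group is a five-membered ring, bonded to C8 through the ring carbon between the ring oxygen and the ring nitrogen. In the 4-cyanophenyl member it is a benzene ring, with a cyano group at the para position, away from the atoms whose bonds change. On both sides of each reaction, the ring sits directly on C8, one of the atoms whose bonds change.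

The left-hand side of each reaction is the acylsilane: C8 carries the ring, a double bond to O5 and a single bond to Si3, the silicon of the silyl group. The right-hand side is one molecule as well, with the silyl group now on oxygen. In both reactions the new bond is Si3-O5, Si3-C8 is lost, and C8-O5 drops to a single bond. On the right-hand side C8 carries two bonds: one to the ring and one to O5.

Neither kind of energy has structures of its own: structures and harmonic frequencies are those of B3LYP-D3(BJ)/def2-SVP; only the kind of energy changes; level and medium stay B3LYP-D3(BJ)/def2-SVP and the gas phase; lower means further towards the negative; at 1.0 kcal/mol or less apart, two reaction energies are too close to call; for both members the reaction energy is taken between the reactant and the product, each at its lowest located minimum, right-hand side less left-hand side; free energy is meant at 298.15 K, with each molecule as an ideal gas at 1 atm.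

For the reaction energy in electronic energy the calculation returns 34.6 kcal/mol for the oxazol-2-yl member and 32.7 kcal/mol for the 4-cyanophenyl member; the difference comes to 1.9 kcal/mol, and the lower value belongs to the 4-cyanophenyl member.

In free energy the oxazol-2-yl member shows a reaction energy of 34.0 kcal/mol, the 4-cyanophenyl member one of 32.8 kcal/mol; the 4-cyanophenyl member's reaction energy is the lower of the two, by 1.2 kcal/mol.

The difference, the 4-cyanophenyl member's reaction energy less the oxazol-2-yl member's, is itself a reaction energy: that of a formal exchange, the 4-cyanophenyl member's reaction run forwards and the oxazol-2-yl member's run backwards.

On going from electronic energy to free energy the reaction energy of the oxazol-2-yl member shifts by -0.6 kcal/mol, the one of the 4-cyanophenyl member by +0.1 kcal/mol; that takes the difference from -1.9 kcal/mol to -1.2 kcal/mol: a change of 0.7 kcal/mol.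

The count for this class covers 98 pairs built from 80 reactions: 0.4 kcal/mol is the median size of a difference's change, 0.8 kcal/mol that of a reaction energy's shift; in eight pairs out of ten the change is 0.6 kcal/mol or less; for the 47 pairs that can be ranked in electronic energy, the ranking in free energy is the same in 41, reversed in none and too close to call in 6; this pair was itself counted for the class.

On a further pair from this class, take the difference as it stands in electronic energy and use that value in free energy: eight pairs out of ten stay within 0.6 kcal/mol; the ranking is kept in 41 of 47 ranked pairs; for a single reaction energy the median shift is 0.8 kcal/mol: at least twice a difference's 0.4 kcal/mol; the accuracy of the harmonic treatment is not what these counts test.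

This pair: a change of 0.7 kcal/mol in the difference, outside the 0.6 kcal/mol that covers eight pairs in ten; in electronic energy as in free energy, the lower reaction energy belongs to the 4-cyanophenyl member.

How often such an estimate holds was counted on some computed cases of the class; for further cases it may hold less often.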